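Two new bonds are needed in `CC(C)O[C:9](=[O:8])[CH:3]=[C:1]=[O:5].C[C:6](CC(F)(F)F)=[O:2]>>CC(C)O[C:9]1=[CH:3][C:1](=[O:5])[O:2][C@@:6](C)(CC(F)(F)F)[O:8]1`: O8-C6 forms, and C1-O2 forms. C9-C3 rises to a double bond. O8-C9 drops to a single bond, C3-C1 drops to a single bond, and C6-O2 drops to a single bond. As drawn, from left to right, this step is a [4+2] cycloaddition of an alpha-oxoketene with a carbonyl compound to a 1,3-dioxin-4-one.

The four-atom partner is the ketene, with O8, C9, C3 and C1 joined in a chain. O8 is the carbonyl oxygen of the ester group and is doubly bonded to C9. C9 also bears the isopropoxy group and is singly bonded to C3. C3 carries one hydrogen and is doubly bonded to C1, the ketene carbon, which in turn is doubly bonded to O5.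

The other partner is a methyl ketone. Its carbonyl carbon C6 carries a methyl group and a methylene group, and that methylene group carries the trifluoromethyl group. O2 is its carbonyl oxygen, doubly bonded to C6.

The ends pair off crosswise: the ester oxygen O8 joins the ketone carbon C6, and the ketone oxygen O2 joins the ketene carbon C1. Nothing leaves. Every atom of both molecules is still present in the product, and no bond comes apart as drawn.

Walk round the product from O8 through C9, C3, C1, O2 and C6, and back to O8. That is a six-membered ring, with four of its atoms from the ketene and two from the ketone. The ester carbonyl of the starting ketene is gone: O8 is now a ring oxygen with single bonds to C9 and C6. The ketone carbonyl is gone too, and O2 now has single bonds to C6 and C1. In the ring, C9 still bears the isopropoxy group and has its double bond to C3, which still carries its hydrogen. C1 is a carbonyl carbon, and C1-O5 is drawn double on both sides. C6 now carries two ring oxygens, O2 and O8, plus the methyl group and the methylene group with its trifluoromethyl group. That makes C6 a stereocentre, and the product is drawn as one configuration.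

At B3LYP-D3(BJ)/def2-SVP in the gas phase: electronic energies, counted from the complex of the two partners; a bond's progress is the share made of its change in Wiberg bond order between the path's two ends. 9.2 kcal/mol is the barrier, -8.3 kcal/mol the reaction energy. The saddle point in numbers: O8-C6 2.10 Å (bond order 0.21) and C1-O2 1.84 Å (bond order 0.38). The 91 steps of its class, computed alike, have a median of 24% for how far the two forming bonds have come at the saddle point, and eight of ten lie between 21% and 31%; here it is 32% on the mean: this step lies at the upper edge of that span, within a point of its end. Of these steps the half with a reaction energy of -23.1 kcal/mol or under has its saddle points at a median of 23%, the other half at 27%: in this class the bonds have come less far at the saddle points of the more downhill steps; this step is of the less downhill half. Its class beside two others computed alike, in the order of their median reaction energies; each gives that median and the median of how far the bonds have come at the saddle points: a 1,3-dipolar cycloaddition of a nitrile oxide to an alkyne, 120 steps: -76.2 kcal/mol, 18%; this step's class, 91 steps: -23.1 kcal/mol, 24%; a retro-hetero-Diels-Alder loss of sulfur dioxide from a sultine to a diene, 63 steps: +7.4 kcal/mol, 56%. In this step's class the bonds have come within 7 points of the class's median in eight of ten or more of the steps: so much to allow for on a next step of the class; less far the more downhill that next step is.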